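This case opens at the reactant end of the path, where every bond still stands as drawn: the nitrone `C1C[N+:9]([O-:3])=[CH:8]C1` and the isothiocyanate `CC[N:5]=[C:4]=S` are the two partners. The whole change to be followed is `C1C[N+:9]([O-:3])=[CH:8]C1.CC[N:5]=[C:4]=S>>CC[N:5]1[C@H:8]2CCC[N:9]2[O:3][C:4]1=S`. The step drawn here, read from left to right, is a 1,3-dipolar cycloaddition of a nitrone to an isothiocyanate. This way round at the carbon-nitrogen double bond is one of several ways in which these two partners could add: at either double bond of the isothiocyanate group, and either way round at each; calculation alone does not settle which way such partners take in an experiment.

In the nitrone, a five-membered ring contains N9, which bears a formal positive charge, is bonded to O3 and is doubly bonded to C8; O3 carries the formal negative charge. In the isothiocyanate, C4 stands between N5 and sulfur, with a double bond to each, and N5 bears the ethyl group. Two bonds form, C8-N5 and O3-C4. C8-N9 drops to a single bond, and N5-C4 drops to a single bond. The carbon-sulfur double bond at C4 stays as drawn. O3-N9 is drawn single on both sides. The drawn structure on the right has a new five-membered ring of N5, C8, N9, O3 and C4, fused to the first ring at C8 and N9.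

Two conventions apply from here on. What follows is electronic energy at B3LYP-D3(BJ)/def2-SVP in the gas phase wherever nothing else is named, with each barrier counted from the complex of the two partners. By bond order is meant the Wiberg bond order in the IAO basis, by charge the IAO charge. The path runs in one stage.

Where on the path does the transition state lie? The transition state comes at 43% of the stretch of the path in which the bonds change. The atoms to watch there are C8 with N5, and O3 with C4: the point at 43% of the stretch of the path in which the bonds change has an electronic energy at B3LYP-D3(BJ)/def2-SVP in the gas phase of 22.9 kcal/mol above the complex of the two partners, with 2.47 Å for C8-N5 (bond order 0.13), 1.68 Å for O3-C4 (0.58). How high is the barrier? The calculation gives a barrier of 22.9 kcal/mol in electronic energy above the complex of the two partners at B3LYP-D3(BJ)/def2-SVP in the gas phase. Beside it stands a barrier of 18.6 kcal/mol in electronic energy above the complex of the two partners at ωB97M-V/def2-TZVP//B3LYP-D3(BJ)/def2-SVP in the gas phase.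

How far have the two forming bonds come at the transition state? At the transition state the two forming bonds stand, on average, at 34% of their change in bond order; under 40% counts as early and over 60% as late, so it is early; the per cent of the stretch measures something else, the place on the way. Which of the two new bonds has come further there? At the transition state, O3-C4 is further along than C8-N5.

Do the two new bonds change together or one after the other? Along the path O3-C4 changes before C8-N5. At which places on the stretch does each bond reach the middle of its change? O3-C4 is half changed at 40% of the stretch of the path in which the bonds change, and C8-N5 is half changed at 72% of that stretch.

Again C8-N5 and O3-C4 are the bonds to look at: the point at 98% of the stretch of the path in which the bonds change has an electronic energy at B3LYP-D3(BJ)/def2-SVP in the gas phase of 0.3 kcal/mol above the complex of the two partners, with 1.62 Å for C8-N5 (bond order 0.86), 1.37 Å for O3-C4 (1.03). The point at 98% of that stretch is not the path's end: its energy stands 14.5 kcal/mol above the minimum at the product end of the path. For the step as drawn, the calculation arrives at a -14.2 kcal/mol reaction energy in electronic energy between the minima at the two ends of the path at B3LYP-D3(BJ)/def2-SVP in the gas phase. On the same geometries the more reliable ωB97M-V/def2-TZVP gives this step a reaction energy of -22.6 kcal/mol.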